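Both reactions start from the same molecule, `S=Cc1ncco1`, and both close the same kind of ring on it. The chloro member is drawn as `Cl[C:6]#[N+:9][O-:3].c1coc([CH:4]=[S:2])n1>>Cl[C:6]1=[N:9][O:3][C@@H:4](c2ncco2)[S:2]1`, the hydrogen member as `[CH:6]#[N+:9][O-:3].c1coc([CH:4]=[S:2])n1>>c1coc([C@@H:4]2[O:3][N:9]=[CH:6][S:2]2)n1`. In each, C6-S2 forms and O3-C4 forms in the same step, S2-C4 drops to a single bond, C6-N9 drops from a triple to a double bond, and the reacting atoms make a ring of five atoms at the transition state.

One thing differs: the group on C6, a chlorine in the chloro member and a hydrogen in the hydrogen member. The group sits directly on an atom that gains a bond. What has to be known before anything is said about it? Does it touch the barrier at all? If it does, does the transition state differ at C6-S2, the new bond on the carbon that carries the group, or also at O3-C4 on the other side of the ring? And does the end of the step differ?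

A barrier needs its terms fixed before it is compared: barriers are counted from the separated molecules; unless something else is named they are given in electronic energy, in the gas phase, at ωB97M-V/def2-TZVP//B3LYP-D3(BJ)/def2-SVP. With those terms in place, from the hydrogen member to the chloro member the barrier in electronic energy above the separated molecules at ωB97M-V/def2-TZVP//B3LYP-D3(BJ)/def2-SVP in the gas phase goes down by 3.8 kcal/mol, from 5.2 kcal/mol to 1.4 kcal/mol.

That gives one figure per member and leaves the bonds unseen. What do the two transition states look like, bond by bond? The yardstick here is the change in bond order: the bond orders are of Wiberg's kind, in the IAO basis, at B3LYP-D3(BJ)/def2-SVP. The bond to look at next is C6-S2, on the very carbon that carries the group. How much of its change has it made in each member? The share of its change in bond order that C6-S2 has made at the transition state of the hydrogen member, 30%, is larger than that at the transition state of the chloro member, 22%.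

Does the other end of the new ring differ as well? That end is O3-C4, and the evenness of the two forming bonds belongs with it. The calculation finds that the two members are about the same in the share of its change in bond order that O3-C4 has made and the synchronicity, all at the transition state.

What of the two forming bonds as a pair? The mean share of their change in bond order that the two forming bonds have made at the transition state of the hydrogen member, 24%, is larger than that at the transition state of the chloro member, 18%. And where on the whole path does each transition state stand? The transition state is early in both members.

The end of the step still has to be looked at, with the ring closed and both new bonds in place. The reaction energy in electronic energy between the separate, relaxed molecules of the two sides at ωB97M-V/def2-TZVP//B3LYP-D3(BJ)/def2-SVP in the gas phase for the hydrogen member, -44.5 kcal/mol, is higher than that for the chloro member, -53.3 kcal/mol.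

A further check belongs to the method: how far does the effect hang on the level of theory? The barrier in electronic energy above the separated molecules at B3LYP-D3(BJ)/def2-SVP in the gas phase for the hydrogen member, 1.2 kcal/mol, is higher than that for the chloro member, -2.9 kcal/mol.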